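Start with what is drawn. In `Cc1cccc([C:5]#[N+:6][S-:8])c1` a benzene ring with one methyl group sits on C5. C5 is triple-bonded to N6, and N6 is bonded to S8, with a formal plus charge on N6 and a formal minus charge on S8. The alkene `C[CH:7]=[CH2:2]` has a methyl group on C7, while C2 carries hydrogens alone. The aryl ring therefore stands on one reacting atom of the chain, and the methyl group stands on one reacting atom of the alkene.

The chain can take the alkene in two ways. On the substituted carbon at sulfur path, `Cc1cccc([C:5]#[N+:6][S-:8])c1.C[CH:7]=[CH2:2]>>Cc1cccc([C:5]2=[N:6][S:8][C@@H:7](C)[CH2:2]2)c1`, the new bonds are C5-C2 and S8-C7. On the substituted carbon at carbon path, `Cc1cccc([C:5]#[N+:6][S-:8])c1.C[CH:7]=[CH2:2]>>Cc1cccc([C:5]2=[N:6][S:8][CH2:2][C@H:7]2C)c1`, they are C5-C7 and S8-C2. Each way, two bonds form. In both products C5 and N6 share a double bond. C2-C7 drops to a single bond. Either way the product has a five-membered ring. What separates the two products is the neighbour of the methyl-bearing carbon: sulfur in one, the aryl-bearing carbon in the other.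

The forecaster reasoned that the occupied orbital of propene should have its larger lobe on C2. It reasoned that C5 would be the electrophilic end of the chain, and it thought that C2 would pair with C5. The forecaster thought that the aryl group and the methyl group would get in each other's way if C5 bonded to C7. The forecaster argued that sulfur would tolerate the methyl group at its longer bond. The forecaster expected that the substituted carbon at sulfur path would have the lower barrier. The forecaster judged that propene would be a weak director, and it guessed a figure for the gap between the two barriers.

The level is ωB97M-V/def2-TZVP//B3LYP-D3(BJ)/def2-SVP in the gas phase and the energies are given in electronic energy, unless something else is named; a barrier is counted from the separated molecules. On the direction of addition, the blind forecast that the substituted carbon at sulfur path would have the lower barrier holds: the barrier in electronic energy above the separated molecules at ωB97M-V/def2-TZVP//B3LYP-D3(BJ)/def2-SVP in the gas phase on the substituted carbon at carbon path, 10.9 kcal/mol, is higher than that on the substituted carbon at sulfur path, 9.8 kcal/mol. The blind forecast of 2.0 kcal/mol for the gap by which the substituted carbon at sulfur path would lie below the other, both barriers taken in electronic energy above the separated molecules at ωB97M-V/def2-TZVP//B3LYP-D3(BJ)/def2-SVP in the gas phase, came out 0.9 kcal/mol too large, which counts as a hit.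

Now the transition states themselves. The optimised structure on the first path has lengths of 2.25 Å for C5-C2 and 2.80 Å for S8-C7 at the transition state of the substituted carbon at sulfur path. Its counterpart on the second path has lengths of 2.27 Å for C5-C7 and 2.71 Å for S8-C2 at the transition state of the substituted carbon at carbon path. The transition state is early in both paths. Setting the two paths side by side, the barrier in electronic energy above the separated molecules at ωB97M-V/def2-TZVP//B3LYP-D3(BJ)/def2-SVP in the gas phase of the substituted carbon at carbon path lies 1.1 kcal/mol above that of the substituted carbon at sulfur path. The substituted carbon at sulfur path is favoured over the substituted carbon at carbon path, of the paths computed.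

What differs between the two structures? Charges are the next thing to look at, and by bond order is meant the Wiberg bond order in the IAO basis, by charge the IAO charge, at B3LYP-D3(BJ)/def2-SVP. At the aryl-bearing carbon, the charge on C5 at the transition state of the substituted carbon at sulfur path, 0.11 e, and that at the transition state of the substituted carbon at carbon path, 0.10 e, are about the same. At the other end of the chain, the charge on S8 at the transition state of the substituted carbon at carbon path, 0.04 e, is more positive than that at the transition state of the substituted carbon at sulfur path, 0.01 e. The alkene carbons of the first path carry C2 with a charge of -0.32 e at the transition state of the substituted carbon at sulfur path and C7 with a charge of -0.10 e. Those of the second path carry C2 with a charge of -0.28 e at the transition state of the substituted carbon at carbon path and C7 with a charge of -0.15 e.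

Now the two products. The reaction energy in electronic energy between the separate, relaxed molecules of the two sides at ωB97M-V/def2-TZVP//B3LYP-D3(BJ)/def2-SVP in the gas phase on the substituted carbon at sulfur path, -52.1 kcal/mol, and that on the substituted carbon at carbon path, -51.3 kcal/mol, are about the same.

Last comes the method used for the geometries, where the barrier in electronic energy above the separated molecules at B3LYP-D3(BJ)/def2-SVP in the gas phase on the substituted carbon at carbon path, 6.5 kcal/mol, is higher than that on the substituted carbon at sulfur path, 5.2 kcal/mol.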